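The ring of atoms in which the bonds change is the thing to find, and the drawing holds it: `c1ccc(S/[CH:2]=[CH:8]/[CH:6]=[CH2:3])cc1.C[C:5]#[C:7]C#N>>C[C:5]1=[C:7](C#N)[C@H:2](Sc2ccccc2)[CH:8]=[CH:6][CH2:3]1`. As drawn, from left to right, this step is a Diels-Alder reaction with an alkyne as the dienophile.

Read the chain of the first molecule from the sulfur: C2 carries the sulfur with its phenyl ring, then come C8, C6 and the methylene end C3. In the second molecule C5 carries the methyl group and C7 carries the cyano group, with a triple bond between these two carbons. What has to be known next is which atoms meet. Comparing the labels across the arrow gives two new bonds: C3-C5 forms and C2-C7 forms. At the saddle point the reacting atoms C2, C8, C6, C3, C5 and C7 form a ring of six atoms. In the product C6-C8 rises to a double bond, while C3-C6 and C8-C2 each drop to a single bond. C5-C7, drawn triple on the left, stands as a double bond on the right.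

All of this is drawing. An energy needs a calculation, and a sceptic asks which one. The saddle point and the minima on both sides were optimised at B3LYP-D3(BJ)/def2-SVP, the geometry's own level. The other two levels are single points on those geometries. The setting, unless another is named: electronic energy, B3LYP-D3(BJ)/def2-SVP, the gas phase, with a barrier measured from the separated molecules.

What does a single point at another level do to the barrier, and by how much? What height does each level give? And what reaction energy goes with each of them?

Take M06-2X/6-31G(d) to begin with. With B3LYP-D3(BJ)/def2-SVP as the reference, M06-2X/6-31G(d)//B3LYP-D3(BJ)/def2-SVP gives a barrier, counted from the separated molecules, that is 5.0 kcal/mol higher, in electronic energy in the gas phase. Then comes M06-2X/def2-TZVP, with the same functional and another basis set. With B3LYP-D3(BJ)/def2-SVP as the reference, M06-2X/def2-TZVP//B3LYP-D3(BJ)/def2-SVP gives a barrier, counted from the separated molecules, that is 8.1 kcal/mol higher, in electronic energy in the gas phase.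

Those are differences. What has to be known now is the height itself, in the same order of levels. One set of structures, the saddle point and the minima on both sides as optimised at B3LYP-D3(BJ)/def2-SVP, gives a barrier in electronic energy above the separated molecules in the gas phase of 12.7 kcal/mol at B3LYP-D3(BJ)/def2-SVP, 17.7 kcal/mol at M06-2X/6-31G(d) and 20.8 kcal/mol at M06-2X/def2-TZVP.

A barrier leaves open where the step ends, and the product side has to be counted too, level by level. The calculation arrives at a reaction energy that comes to -65.6 kcal/mol between the separate, relaxed molecules of the two sides, in electronic energy at B3LYP-D3(BJ)/def2-SVP in the gas phase. The next single point yields a reaction energy that comes to -68.6 kcal/mol between the separate, relaxed molecules of the two sides, in electronic energy at M06-2X/6-31G(d)//B3LYP-D3(BJ)/def2-SVP in the gas phase. The last of the three brings a reaction energy that comes to -61.5 kcal/mol between the separate, relaxed molecules of the two sides, in electronic energy at M06-2X/def2-TZVP//B3LYP-D3(BJ)/def2-SVP in the gas phase.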